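In `[CH2:8]=[N+:2]([O-:7])CC` the nitrogen N2 carries an ethyl group and a formal positive charge. Its neighbours are O7, with a formal negative charge, and C8, a bare methylene end. In `C/[CH:3]=[CH:5]\C1OCCO1` the double bond runs between C3, which bears a methyl group, and C5, which bears a five-membered ring holding two oxygens. The reaction as drawn is `CC[N+:2](=[CH2:8])[O-:7].C/[CH:3]=[CH:5]\C1OCCO1>>CC[N:2]1[CH2:8][C@@H:5](C2OCCO2)[C@@H:3](C)[O:7]1`.

The step drawn here, read from left to right, is a 1,3-dipolar cycloaddition of a nitrone to an alkene.

Which bonds must change on the way across? C8-C5 forms and O7-C3 forms, so two bonds form. C8-N2 drops to a single bond, and C5-C3 drops to a single bond.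

Where were the structures found? The saddle point and the minima on both sides were optimised at B3LYP-D3(BJ)/def2-SVP in the gas phase. At the saddle point the reacting atoms form a ring of five atoms, and its shape is endo, with methyl as the reference group. The two other levels here, M06-2X/6-31G(d) and PBE0-D3(BJ)/def2-TZVP, are single points on those geometries.

Before any energy comes the footing: what follows is electronic energy at B3LYP-D3(BJ)/def2-SVP in the gas phase, with each barrier counted from the separated molecules, wherever nothing else is named.

What does the step to M06-2X/6-31G(d) do to the barrier? From B3LYP-D3(BJ)/def2-SVP to M06-2X/6-31G(d)//B3LYP-D3(BJ)/def2-SVP the barrier, counted from the separated molecules, rises by 1.8 kcal/mol; both barriers are in electronic energy in the gas phase.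

And what does the step to PBE0-D3(BJ)/def2-TZVP do to it? From B3LYP-D3(BJ)/def2-SVP to PBE0-D3(BJ)/def2-TZVP//B3LYP-D3(BJ)/def2-SVP the barrier, counted from the separated molecules, rises by 5.6 kcal/mol; both barriers are in electronic energy in the gas phase.

How high is the barrier itself at each of the three levels? The barrier in electronic energy above the separated molecules in the gas phase, always with the saddle point and the minima on both sides as optimised at B3LYP-D3(BJ)/def2-SVP, comes to 4.3 kcal/mol at B3LYP-D3(BJ)/def2-SVP, 6.1 kcal/mol at M06-2X/6-31G(d) and 9.9 kcal/mol at PBE0-D3(BJ)/def2-TZVP.

How much energy separates the two sides of the drawn reaction? Starting from the level of the optimisation, the step has a reaction energy of -34.8 kcal/mol at B3LYP-D3(BJ)/def2-SVP in the gas phase, in electronic energy, between the separate, relaxed molecules of the two sides. Next comes a reaction energy of -45.1 kcal/mol at M06-2X/6-31G(d)//B3LYP-D3(BJ)/def2-SVP in the gas phase, in electronic energy, between the separate, relaxed molecules of the two sides. The third entry is a reaction energy of -35.8 kcal/mol at PBE0-D3(BJ)/def2-TZVP//B3LYP-D3(BJ)/def2-SVP in the gas phase, in electronic energy, between the separate, relaxed molecules of the two sides.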